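`N#C[C@@H:7]1[C:1](=O)[CH:4]=[C:5]1c1ccc([N+](=O)[O-])cc1`

On the board we have one bond to break, C1-C7, and the drawing asks us to join no new pair of atoms: `N#C[C@@H:7]1[C:1](=O)[CH:4]=[C:5]1c1ccc([N+](=O)[O-])cc1>>N#C/[CH:7]=[C:5](\c1ccc([N+](=O)[O-])cc1)[CH:4]=[C:1]=O`.

The reactant is a four-membered ring with a carbonyl group in it. Let us walk round it. C1 carries the carbonyl oxygen and is joined to C4 and to C7. C4 bears one hydrogen and is drawn double to C5. C5 carries the nitrophenyl group and is joined to C7. C7 holds the cyano group and one hydrogen, and it is the stereocentre of the drawing. Going from C1 to C7 the other way round the ring, we pass over C4 and C5.

On the right of the arrow the ring is gone, and the atoms form an open chain in the order C1, C4, C5, C7. The oxygen stays on C1, the nitrophenyl group stays on C5 and the cyano group stays on C7. The hydrogens on C4 and C7 also keep their places. Reading the drawing bond by bond, C1-C4 rises to a double bond, C4-C5 drops to a single bond, and C5-C7 rises to a double bond.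

As drawn, from left to right, this step is an electrocyclic ring opening of a cyclobutenone to a vinylketene.

Let us follow the path from the reactant end, with two conventions on the board. For our purposes, what follows is electronic energy at B3LYP-D3(BJ)/def2-SVP in the gas phase wherever nothing else is named, with each barrier counted from the minimum at the reactant end of the path. Alongside that, the bond orders are of Wiberg's kind, in the IAO basis.

C1 and C7 are the pair to keep in view. 4% of the way along the stretch of the path in which the bonds change the electronic energy at B3LYP-D3(BJ)/def2-SVP in the gas phase lies 7.2 kcal/mol above the minimum at the reactant end of the path; C1-C7 measures 1.68 Å (bond order 0.80).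

Where does the transition state lie? The transition state lies at 58% of the stretch of the path in which the bonds change.

How far has the breaking bond C1-C7 come there? Early or late is judged here by the bond order: the breaking bond has come 58% of its way at the transition state (early under 40%, late over 60%), which makes it central; the place on the way, in per cent of the stretch, is a second measure.

At what place on the stretch is C1-C7 half changed? C1-C7 is half changed at 52% of the stretch of the path in which the bonds change.

How high is this transition state? The calculation finds a barrier in electronic energy above the minimum at the reactant end of the path at B3LYP-D3(BJ)/def2-SVP in the gas phase that comes to 17.7 kcal/mol. Beside it stands a barrier in electronic energy above the minimum at the reactant end of the path at ωB97M-V/def2-TZVP//B3LYP-D3(BJ)/def2-SVP in the gas phase that comes to 21.4 kcal/mol.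

The path has a single stage.

We go back to C1 and C7 on the other side of the transition state. 98% of the way along the stretch of the path in which the bonds change the electronic energy at B3LYP-D3(BJ)/def2-SVP in the gas phase lies 8.3 kcal/mol above the minimum at the reactant end of the path; C1-C7 measures 2.47 Å (bond order 0.09).

From the point at 98% of that stretch the energy has 13.1 kcal/mol yet to fall to the minimum at the product end of the path. The step as drawn carries a reaction energy in electronic energy between the minima at the two ends of the path at B3LYP-D3(BJ)/def2-SVP in the gas phase that comes to -4.8 kcal/mol.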